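Note to self, reading the drawing: look at the reacting atoms in `CO[C:4](=[O:3])[N-:1][N+:5]#[C:2]c1ccoc1>>CO[c:4]1[o:3][c:2](-c2ccoc2)[n:5][n:1]1`: C2 carries a furan ring, joined through a ring carbon one position removed from the furan oxygen, and C4 carries a methoxy group.

As drawn, from left to right, this step is a ring closure of an N-acyl nitrile imine to a 1,3,4-oxadiazole.

The ring closes through the carbonyl oxygen of the alkoxycarbonyl group on nitrogen, not through that group's alkoxy oxygen.

On the left stands an open chain, neutral overall. C4 is the carbonyl carbon, with O3 double-bonded to it, and it is also bonded to N1, which bears the formal minus charge. N1 is bonded to N5, which bears the formal plus charge, and N5 is triple-bonded to C2.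

On the right stands a neutral five-membered ring with no formal charges left: O3 sits between the two carbons C2 and C4, and N1 and N5 are the two adjacent ring nitrogens, each with no substituent. The product holds two five-membered rings, joined by one single bond from C2 to the furan carbon.

The new bond is C2-O3, and no bond breaks outright. C2 goes from two neighbours to three: N5, the furan carbon and O3. Take one drawing of the new ring with alternating bonds: C4-O3 drops to a single bond, N1-C4 rises to a double bond, and C2-N5 drops from triple to double.

By reaction energy is meant the difference between the reactant and the product, each at its lowest located minimum; the two levels differ in how the energy is computed, not in the structures: the geometries are those of B3LYP-D3(BJ)/def2-SVP; the energies are electronic, in the gas phase. For this step the calculation gives a reaction energy of -28.0 kcal/mol at M06-2X/def2-TZVP and of -31.3 kcal/mol at ωB97M-V/def2-TZVP: the reaction energy shifts by -3.3 kcal/mol. For this class (134 counted steps), the median shift is -3.3 kcal/mol, with eight of ten between -3.6 kcal/mol and -3.1 kcal/mol; this step is among those counted and lies inside that span. For a further step of this class, the reaction energy at ωB97M-V/def2-TZVP is estimated as the one at M06-2X/def2-TZVP less 3.3 kcal/mol, give or take 0.3 kcal/mol, as far as that span reaches from the median; such a margin covers the move from one level to the other and says nothing of the error left at the second. Worked on this step, -28.0 kcal/mol less 3.3 kcal/mol makes -31.3 kcal/mol: the value at ωB97M-V/def2-TZVP, to the tenth.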